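`C[Si:8](C)(C)[CH2:2][C:4](c1cccc(C#N)c1)=[O:1]`

Before you look at any energy, look at what hangs on the reacting atoms. What does C2 carry? It is a methylene carbon, bonded to Si8 of a trimethylsilyl group and to C4. And C4? It is a carbonyl carbon, double-bonded to O1, and it also bears a benzene ring with a cyano group in the meta position. Written out, the step is `C[Si:8](C)(C)[CH2:2][C:4](c1cccc(C#N)c1)=[O:1]>>C[Si:8](C)(C)[O:1][C:4](c1cccc(C#N)c1)=[CH2:2]`. As drawn, from left to right, this step is a 1,3-shift of a silyl group from carbon to oxygen. Now read the two sides against each other, and you can see what has to change. Si8-O1 forms and Si8-C2 breaks. C2-C4 rises to a double bond and C4-O1 drops to a single bond. The ring and its cyano group are drawn alike on both sides.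

The saddle point and the minima on both sides were optimised at B3LYP-D3(BJ)/def2-SVP, and every other level you meet below is a single point on those structures. That leaves two open questions. How high is the barrier? And how far does its number differ from one level to another?

One convention before any number: what follows is electronic energy at B3LYP-D3(BJ)/def2-SVP in the gas phase wherever nothing else is named, with each barrier counted from the reactant at its lowest located minimum. For this step, the calculation gives a 34.3 kcal/mol barrier in electronic energy above the reactant at its lowest located minimum at B3LYP-D3(BJ)/def2-SVP in the gas phase. Now keep the structures and change the level. What do you get? You get a 32.4 kcal/mol barrier in electronic energy above the reactant at its lowest located minimum at B3LYP/6-31G(d)//B3LYP-D3(BJ)/def2-SVP in the gas phase. Staying with the same saddle point, you then find a 32.9 kcal/mol barrier in electronic energy above the reactant at its lowest located minimum at B3LYP/def2-SVP//B3LYP-D3(BJ)/def2-SVP in the gas phase. The third level on our way gives a 31.4 kcal/mol barrier in electronic energy above the reactant at its lowest located minimum at PBE0-D3(BJ)/def2-TZVP//B3LYP-D3(BJ)/def2-SVP in the gas phase. The fourth brings a 36.3 kcal/mol barrier in electronic energy above the reactant at its lowest located minimum at ωB97X-D/def2-SVP//B3LYP-D3(BJ)/def2-SVP in the gas phase. The fifth and last brings a 37.0 kcal/mol barrier in electronic energy above the reactant at its lowest located minimum at ωB97X-D/6-311+G(d,p)//B3LYP-D3(BJ)/def2-SVP in the gas phase.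

What about the two ends of the step, the ketone on the left and the silyl-bearing alkene on the right? For these, the calculation has a -7.1 kcal/mol reaction energy in electronic energy between the separate, relaxed molecules of the two sides at B3LYP-D3(BJ)/def2-SVP in the gas phase. Beside it you can write a -7.5 kcal/mol reaction energy in electronic energy between the separate, relaxed molecules of the two sides at B3LYP/6-31G(d)//B3LYP-D3(BJ)/def2-SVP in the gas phase. The next entry is a -7.8 kcal/mol reaction energy in electronic energy between the separate, relaxed molecules of the two sides at B3LYP/def2-SVP//B3LYP-D3(BJ)/def2-SVP in the gas phase. Then comes a -7.6 kcal/mol reaction energy in electronic energy between the separate, relaxed molecules of the two sides at PBE0-D3(BJ)/def2-TZVP//B3LYP-D3(BJ)/def2-SVP in the gas phase. The last two are a -4.7 kcal/mol reaction energy in electronic energy between the separate, relaxed molecules of the two sides at ωB97X-D/def2-SVP//B3LYP-D3(BJ)/def2-SVP in the gas phase and a -3.8 kcal/mol reaction energy in electronic energy between the separate, relaxed molecules of the two sides at ωB97X-D/6-311+G(d,p)//B3LYP-D3(BJ)/def2-SVP in the gas phase.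

Back to the barrier, then, and to the second question. Take the levels in the same order as before, each set against the level of the geometry. To begin with, in electronic energy in the gas phase, the change from B3LYP-D3(BJ)/def2-SVP to B3LYP/6-31G(d)//B3LYP-D3(BJ)/def2-SVP lowers the barrier, counted from the reactant at its lowest located minimum, by 1.9 kcal/mol. For the second, in electronic energy in the gas phase, the change from B3LYP-D3(BJ)/def2-SVP to B3LYP/def2-SVP//B3LYP-D3(BJ)/def2-SVP lowers the barrier, counted from the reactant at its lowest located minimum, by 1.4 kcal/mol. Turning to the third, in electronic energy in the gas phase, the change from B3LYP-D3(BJ)/def2-SVP to PBE0-D3(BJ)/def2-TZVP//B3LYP-D3(BJ)/def2-SVP lowers the barrier, counted from the reactant at its lowest located minimum, by 2.9 kcal/mol. For the fourth, in electronic energy in the gas phase, the change from B3LYP-D3(BJ)/def2-SVP to ωB97X-D/def2-SVP//B3LYP-D3(BJ)/def2-SVP raises the barrier, counted from the reactant at its lowest located minimum, by 2.0 kcal/mol. And for the fifth, in electronic energy in the gas phase, the change from B3LYP-D3(BJ)/def2-SVP to ωB97X-D/6-311+G(d,p)//B3LYP-D3(BJ)/def2-SVP raises the barrier, counted from the reactant at its lowest located minimum, by 2.7 kcal/mol.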